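`[H]/[N:4]=[CH:3]\C[N:2](N)[NH:8][OH:6]`

Which atoms take part when the bonds change? At the saddle point the reacting atoms form a ring of five: C3, N4, H6, O6 and N8. The reactant is `[H]/[N:4]=[CH:3]\C[N:2](N)[NH:8][OH:6]`, an open chain. At one end stands an imine, N4 doubly bonded to C3. At the other end N8 carries the hydroxyl group, O6 with H6. Between them lie a methylene group and N2, which also bears an amino group.

What has to happen to reach `N[N:2]1C[C@@H:3]([NH2:4])[N@H+:8]1[O-:6]`? N8-C3 forms, and the drawing shows a four-membered ring of N2, the methylene carbon, C3 and N8 in the product. N4-H6 forms while O6-H6 breaks, so the hydrogen passes from oxygen to the imine nitrogen. C3-N4 drops to a single bond. In the product as drawn, N8 carries a positive formal charge, O6 a negative one, and N4 has become an amino group.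

How high is the climb to that five-membered arrangement, and by what convention is it counted? The convention comes before any number: unless something else is named, an energy here is an electronic energy at B3LYP-D3(BJ)/def2-SVP in the gas phase, and a barrier is counted from the minimum at the reactant end of the path. All stationary points of this step were optimised at B3LYP-D3(BJ)/def2-SVP; the other levels are single points on them.

Does the barrier stay where it is when the level changes? The calculation answers level by level: with the saddle point and the minima on both sides kept as optimised at B3LYP-D3(BJ)/def2-SVP, the barrier in electronic energy above the minimum at the reactant end of the path in the gas phase comes to 24.2 kcal/mol at B3LYP-D3(BJ)/def2-SVP, 25.2 kcal/mol at B3LYP/def2-SVP, 29.8 kcal/mol at M06-2X/def2-TZVP and 29.2 kcal/mol at ωB97M-V/def2-TZVP.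

And where does the product lie against the reactant? For the geometry's own level the calculation gives a 3.7 kcal/mol reaction energy in electronic energy between the minima at the two ends of the path at B3LYP-D3(BJ)/def2-SVP in the gas phase. With the dispersion term left out it gives a 4.6 kcal/mol reaction energy in electronic energy between the minima at the two ends of the path at B3LYP/def2-SVP//B3LYP-D3(BJ)/def2-SVP in the gas phase. Next comes an 8.9 kcal/mol reaction energy in electronic energy between the minima at the two ends of the path at M06-2X/def2-TZVP//B3LYP-D3(BJ)/def2-SVP in the gas phase. The remaining level yields a 7.6 kcal/mol reaction energy in electronic energy between the minima at the two ends of the path at ωB97M-V/def2-TZVP//B3LYP-D3(BJ)/def2-SVP in the gas phase.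

What part of the barrier belongs to the dispersion term alone? According to the calculation, at B3LYP-D3(BJ)/def2-SVP, in electronic energy, the D3(BJ) dispersion term lowers the barrier, counted from the minimum at the reactant end of the path, by 1.1 kcal/mol.

How does the barrier move for the two other levels, each held against the level of the geometry? Taking them in the same order as above, the calculation finds that, set against B3LYP-D3(BJ)/def2-SVP, M06-2X/def2-TZVP//B3LYP-D3(BJ)/def2-SVP raises the barrier, counted from the minimum at the reactant end of the path, by 5.6 kcal/mol, both in electronic energy in the gas phase. For the other one it finds that, set against B3LYP-D3(BJ)/def2-SVP, ωB97M-V/def2-TZVP//B3LYP-D3(BJ)/def2-SVP raises the barrier, counted from the minimum at the reactant end of the path, by 5.1 kcal/mol, both in electronic energy in the gas phase.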